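How high is the barrier of the step `C[N:7]=[N+:3]=[N-:9].CCO[C:8]1=[CH:1]CCCC1>>CCO[C@:8]12CCCC[C@H:1]1[N:7](C)[N:3]=[N:9]2`, and what does its transition state look like? The forecaster could see the structures, the bonds that change, the level and the medium, and it could see no number of the calculation. The step drawn here, read from left to right, is a 1,3-dipolar cycloaddition of an azide to an alkene. Partner A is `C[N:7]=[N+:3]=[N-:9]`, which bears N3, N7 and N9, and partner B is `CCO[C:8]1=[CH:1]CCCC1`, which bears C1 and C8.

The drawing gives the following. N7 bears the methyl group, N3 carries a formal positive charge and N9 a formal negative charge. C8 bears the ethoxy group, C1 bears one hydrogen, and both stand in a six-membered ring. Two bonds form, N7-C1 and N9-C8, and a new ring of five atoms closes. N7-N3 and C1-C8 each drop to a single bond.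

The forecaster reasoned that the ethoxy group on C8 would push electron density onto C1. It expected C1 to be the nucleophilic end of the alkene and C8 to take on positive character. The forecaster mistook N7 for the electrophilic end of the azide and N9 for the more nucleophilic end, whereas in an azide the substituted nitrogen is the nucleophilic end and the terminal nitrogen the electrophilic one. It expected the alkene to donate into the azide, and it expected N7-C1 to be considerably more advanced than N9-C8 at the transition state. The forecaster pictured a strongly asynchronous geometry, with ring closure at the alkoxy carbon lagging. It judged the azide a weak dipole. The forecaster reasoned that the ring-embedded, trisubstituted alkene would add to the cost, and it expected the ethoxy donor to lower that cost relative to a plain alkene. It judged from these points how high the barrier should be, counted from the complex of the two partners. The forecaster expected partial bonding at both ends and a ring still open at one side, and it expected the transition state to be central along the path.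

The path has a single stage. The optimised saddle point has N7-C1 measuring 2.13 Å at the transition state. The forecast of 2.05 Å for N7-C1 turned out 0.08 Å too short, which counts as a hit. The second forming bond in that structure has N9-C8 measuring 2.16 Å. The forecast of 2.45 Å for N9-C8 turned out 0.29 Å too long. The closed ring has N7-C1 measuring 1.46 Å at the product end of the path and N9-C8 measuring 1.49 Å.

How far have the bonds come? Here the bond orders are of Wiberg's kind, in the IAO basis and the charges are IAO charges, at B3LYP-D3(BJ)/def2-SVP. The bond order of N7-C1 at the transition state, 0.35, and that of N9-C8, 0.34, are about the same. Along the path N7-C1 and N9-C8 change together. The transition state is thus more nearly synchronous than the forecaster expected when it put N7-C1 considerably ahead. On average the two forming bonds stand at 36% of their change in bond order at the transition state. The remaining bonds among the reacting atoms show an N7-N3 bond order of 1.39, a C1-C8 bond order of 1.41 and an N3-N9 bond order of 2.05. As to the place of the saddle point on the path, the blind forecast that the transition state would be central does not hold: the transition state is early.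

Turning to the frontier orbitals, the gap from the HOMO of partner A to the LUMO of partner B at B3LYP-D3(BJ)/def2-SVP, 8.1 eV, is larger than the gap from the HOMO of partner B to the LUMO of partner A at B3LYP-D3(BJ)/def2-SVP, 5.0 eV. For the partners as wholes, partner A has taken up 0.14 e of charge at the transition state, and partner B has given up 0.14 e of charge at the transition state.

Energies come next, and what follows is electronic energy with zero-point energy at ωB97M-V/def2-TZVP on geometries from B3LYP-D3(BJ)/def2-SVP in the gas phase, with each barrier counted from the complex of the two partners, wherever nothing else is named. For the whole step the calculation gives a reaction energy of -21.7 kcal/mol in electronic energy with zero-point energy between the minima at the two ends of the path at ωB97M-V/def2-TZVP//B3LYP-D3(BJ)/def2-SVP in the gas phase. What does it cost to bring each partner into its saddle-point shape? The electronic distortion energy of partner B at B3LYP-D3(BJ)/def2-SVP in the gas phase, 11.8 kcal/mol, is smaller than that of partner A, 27.0 kcal/mol. For the barrier itself, one set of structures, the saddle point and the minima on both sides as optimised at B3LYP-D3(BJ)/def2-SVP, gives a barrier in electronic energy with zero-point energy above the complex of the two partners in the gas phase of 27.3 kcal/mol at B3LYP-D3(BJ)/def2-SVP, 29.3 kcal/mol at B3LYP/6-31G(d), 26.1 kcal/mol at B3LYP-D3(BJ)/6-31G(d), 29.1 kcal/mol at PBE0-D3(BJ)/def2-TZVP and 31.9 kcal/mol at ωB97M-V/def2-TZVP. The blind forecast of 21.0 kcal/mol for the barrier in electronic energy with zero-point energy above the complex of the two partners at ωB97M-V/def2-TZVP//B3LYP-D3(BJ)/def2-SVP in the gas phase turned out 10.9 kcal/mol too low.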